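I start at the reactant end, where nothing has changed yet. I have two molecules. One is `O=[C:7]=[CH:3]Br`. In it C7 carries the oxygen by a double bond and is joined by another double bond to C3, and C3 bears the bromine and one hydrogen. The other is `C1C[CH:8]=[CH:2]1`, a four-membered ring with one double bond, C2-C8, and two methylene groups closing the ring.

Now the product, `O=[C:7]1[C@H:3](Br)[C@@H:8]2CC[C@H:2]12`. I read off what must happen. C3-C8 forms. C7-C2 forms. Two new bonds, so a second four-membered ring is made, and it shares the C2-C8 edge with the ring that was already there. C3-C7 drops to a single bond. C2-C8 drops to a single bond. The carbonyl oxygen stays on C7 and the bromine stays on C3. That is the whole bookkeeping, four bonds.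

My questions are these. Do the two new bonds close side by side, or one after the other? Where on the path does the transition state lie? How high is it?

I need conventions, and I fix them now. For how far a bond has come, the bond orders are of Wiberg's kind, in the IAO basis and the charges are IAO charges. For the heights, unless something else is named, an energy here is an electronic energy at B3LYP-D3(BJ)/def2-SVP in the gas phase, and a barrier is counted from the complex of the two partners.

I take the question of sequence and settle it for the two new bonds: along the path C3-C8 lags behind C7-C2. Good. I keep both contacts in view from here on, the one at the carbonyl carbon C7 and the one at the bromine-bearing carbon C3.

Next I go to the top of the path. What I want to see there is how long each of the two contacts is and what bond order each has. The calculation finds that 38% into the stretch of the path in which the bonds change, the electronic energy at B3LYP-D3(BJ)/def2-SVP in the gas phase stands at 26.0 kcal/mol above the complex of the two partners; C3-C8 is 2.86 Å long (bond order 0.20), C7-C2 is 1.74 Å long (0.61). That point is the saddle point, and it places the transition state on the path for me.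

Now the height itself, stated as a barrier. The path's own level gives a 26.0 kcal/mol barrier in electronic energy above the complex of the two partners at B3LYP-D3(BJ)/def2-SVP in the gas phase. A second energy on the same geometry yields a 31.5 kcal/mol barrier in electronic energy above the complex of the two partners at ωB97M-V/def2-TZVP//B3LYP-D3(BJ)/def2-SVP in the gas phase. I note both and move on.

What is left is the product end. I look at the same two carbon-carbon contacts once more, and at where the energy stands relative to my zero. Is the new ring closed at both corners there? Computed for that end, 99% into the stretch of the path in which the bonds change, the electronic energy at B3LYP-D3(BJ)/def2-SVP in the gas phase stands at 7.0 kcal/mol below the complex of the two partners; C3-C8 is 1.85 Å long (bond order 0.84), C7-C2 is 1.51 Å long (0.98).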